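`C/[N:4]=[N+:9](\C)[N-:3]c1c(F)c(F)c(F)c(F)c1F.Cl[C:8]#[CH:1]>>C[N:4]1[N:9](C)[N:3](c2c(F)c(F)c(F)c(F)c2F)[CH:1]=[C:8]1Cl`

`C/[N:4]=[N+:9](\C)[N-:3]C1CCC1.Cl[C:8]#[CH:1]>>C[N:4]1[N:9](C)[N:3](C2CCC2)[CH:1]=[C:8]1Cl`

The pair shown is made of two reactions of a single class: from left to right as drawn, a 1,3-dipolar cycloaddition of an azimine to an alkyne each time.

Both reactions use the same alkyne, with chlorine on C8 and hydrogen on C1, and the same chain of three nitrogens, N4, N9 and N3, with a methyl group on N4 and another on N9. On the left-hand side of each reaction stand two separate molecules, the alkyne and the azimine. In the azimine, N4-N9 is drawn as a double bond, N9 carries a formal positive charge and N3 a formal negative charge. On the right-hand side stands one molecule, a ring of five atoms, N4, N9, N3, C1 and C8, drawn with no formal charges. Two bonds are new there: N4-C8 forms and N3-C1 forms. N4-N9 drops to a single bond, and the triple bond C8-C1 is drawn as a double bond in the ring. No atom is lost from either side.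

The one group that is changed stands on N3. In the pentafluorophenyl member it is a six-membered carbon ring with five fluorines; in the cyclobutyl member it is a four-membered carbon ring. On the left-hand side, one carbon of that ring is bonded directly to N3, the charged end of the chain. On the right-hand side, the group keeps that place on N3, now a ring atom bonded to C1, so it stands on an atom that gains a new bond.

Only the level changes; the reaction energies stay electronic and in the gas phase; reaction energies are ranked with their signs, the more negative being the lower, and not ranked at 1.0 kcal/mol or less apart; the four numbers rest on the structures optimised at B3LYP-D3(BJ)/def2-SVP; one definition serves both members: right-hand side less left-hand side, taken between the separate, relaxed molecules of the two sides.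

The reaction energies at B3LYP-D3(BJ)/def2-SVP are -59.1 kcal/mol (the pentafluorophenyl member) and -60.1 kcal/mol (the cyclobutyl member): too close to call, the difference being 1.0 kcal/mol.

The pentafluorophenyl member's reaction energy at ωB97M-V/def2-TZVP amounts to -58.2 kcal/mol, the cyclobutyl member's to -60.0 kcal/mol: a difference of 1.8 kcal/mol, and the cyclobutyl member lies lower.

The cyclobutyl member's reaction energy less the pentafluorophenyl member's equals the energy of an exchange on paper, in which the cyclobutyl member's reaction runs forwards and the pentafluorophenyl member's backwards.

From B3LYP-D3(BJ)/def2-SVP to ωB97M-V/def2-TZVP, +0.9 kcal/mol is the shift of the pentafluorophenyl member's reaction energy and +0.1 kcal/mol that of the cyclobutyl member's; with its sign, the difference is -1.0 kcal/mol before and -1.8 kcal/mol after the change, 0.8 kcal/mol apart.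

Within the class (570 counted pairs from 377 reactions), this change of level shifts a reaction energy by 1.6 kcal/mol and the difference within a pair by 1.1 kcal/mol, median sizes; in eight pairs out of ten the difference changes by at most 2.0 kcal/mol; for the 447 pairs that can be ranked at B3LYP-D3(BJ)/def2-SVP, the ranking at ωB97M-V/def2-TZVP is the same in 417, reversed in 1 and too close to call in 29; this pair was itself counted.

Looking ahead to the next pair of this class, take the difference at ωB97M-V/def2-TZVP to be its value at B3LYP-D3(BJ)/def2-SVP: within 2.0 kcal/mol of that value eight times out of ten; in 417 of the 447 ranked pairs the lower member stays the same; single reaction energies are shifted more, but less than twice as much: 1.6 kcal/mol against 1.1 kcal/mol in the median; agreement between the two settings is counted; the accuracy of either level is a separate matter.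

This pair: a change of 0.8 kcal/mol in the difference, within the 2.0 kcal/mol that covers eight pairs in ten; no ranking can be given at B3LYP-D3(BJ)/def2-SVP; at ωB97M-V/def2-TZVP the cyclobutyl member is the lower.

How often such an estimate holds was counted on some computed cases of the class; for further cases it may hold less often.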